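`[CH:3]#[N+:5][CH2-:2].CC(=O)O[CH:7]=[C:8](C)C>>CC(=O)O[C@@H:7]1[CH2:2][N:5]=[CH:3][C:8]1(C)C`

`[CH:3]#[N+:5][CH2-:2].COC(=O)[CH:7]=[C:8](C)C>>COC(=O)[C@@H:7]1[CH2:2][N:5]=[CH:3][C:8]1(C)C`

Taken from left to right as drawn, the one reaction is a 1,3-dipolar cycloaddition of a nitrile ylide to an alkene and so is the other.

Notes to self. Same in both reactions: the left-hand side holds the nitrile ylide `[CH:3]#[N+:5][CH2-:2]`, with C3 at its triple-bonded end, N5 in the middle carrying the plus charge and C2, the methylene end, carrying the minus charge. Beside it stands an alkene with its double bond between C7 and C8. In the acetoxy member that alkene is `CC(=O)O[CH:7]=[C:8](C)C`, in the methoxycarbonyl member `COC(=O)[CH:7]=[C:8](C)C`. The right-hand side is one molecule each: `CC(=O)O[C@@H:7]1[CH2:2][N:5]=[CH:3][C:8]1(C)C` for the acetoxy member, `COC(=O)[C@@H:7]1[CH2:2][N:5]=[CH:3][C:8]1(C)C` for the methoxycarbonyl member. Each is a five-membered ring of C7, C2, N5, C3 and C8, uncharged as drawn. New on the right, in both members: C3-C8 and C2-C7. Gone: C8-C7 drops to a single bond, and the carbon-nitrogen triple bond of the ylide is a double bond in the ring. The one changed group is the substituent on C7. The acetoxy member has an acetoxy group there, attached through its single-bonded oxygen; the methoxycarbonyl member has a methoxycarbonyl group, attached through its carbonyl carbon. On both sides of each reaction the group sits directly on C7, an atom whose bonds change.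

Lower means more negative or less positive, and a lower member is named only where the two differ by more than 1.0 kcal/mol; neither the kind of energy nor the level changes: each number is an electronic reaction energy at B3LYP-D3(BJ)/def2-SVP; either member's reaction energy is a difference between the separate, relaxed molecules of the two sides: right-hand side less left-hand side; the same structures, those optimised in the gas phase, are used in both media. In the gas phase the reaction energy of the acetoxy member is -67.9 kcal/mol and that of the methoxycarbonyl member -65.8 kcal/mol: the acetoxy member is lower in reaction energy by 2.1 kcal/mol. The reaction energies in a conductor-like polarizable continuum model of acetonitrile are -67.7 kcal/mol (the acetoxy member) and -65.3 kcal/mol (the methoxycarbonyl member): a difference of 2.4 kcal/mol, and the acetoxy member lies lower. Subtracting the acetoxy member's reaction energy from the methoxycarbonyl member's gives the energy of a formal exchange: the methoxycarbonyl member's reaction forwards, the acetoxy member's backwards. The step from the gas phase to the conductor-like model of acetonitrile changes the reaction energy of the acetoxy member by +0.2 kcal/mol and that of the methoxycarbonyl member by +0.5 kcal/mol; the difference between the two changes by 0.3 kcal/mol, from +2.1 kcal/mol to +2.4 kcal/mol. In this class, where 149 pairs of 176 reactions are counted, the median shift of a reaction energy is 0.5 kcal/mol in size, the median change of a difference 0.4 kcal/mol; eight in ten differences change by 0.6 kcal/mol or less; 115 pairs can be ranked in the gas phase, and in the conductor-like model of acetonitrile the ranking is unchanged in 111, reversed in none and lost, as too close, in 4; this pair was itself counted. In the case of one more pair from this class, estimate the difference in the conductor-like model of acetonitrile by the one in the gas phase; eight times out of ten the two lie within 0.6 kcal/mol; in 111 of the 115 ranked pairs the lower member stays the same; single reaction energies are shifted more, but less than twice as much: 0.5 kcal/mol against 0.4 kcal/mol in the median; whether the continuum model is right in itself, these counts do not say. Held against that rule, this pair's difference changes by 0.3 kcal/mol, within the rule's 0.6 kcal/mol; in the gas phase as in the conductor-like model of acetonitrile, the lower reaction energy belongs to the acetoxy member.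

How often such an estimate holds was counted on some computed cases of the class; for further cases it may hold less often.

B3LYP-D3(BJ)/def2-SVP puts the gas-phase reaction energies too high: on the same geometries ωB97M-V/def2-TZVP gives -75.8 kcal/mol for the acetoxy member and -73.3 kcal/mol for the methoxycarbonyl member.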